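`O=c1o[cH:3][cH:9][cH:5][c:6]1F.[CH:2]#[CH:8]>>O=C1O[C@H:3]2[CH:9]=[CH:5][C@:6]1(F)[CH:2]=[CH:8]2`

`O=c1o[cH:3][cH:9][cH:5][c:6]1F.OC[C:2]#[CH:8]>>O=C1O[C@H:3]2[CH:9]=[CH:5][C@:6]1(F)[C:2](CO)=[CH:8]2`

The two reactions shown share their class: either one, taken from left to right as drawn, is a Diels-Alder reaction of a 2-pyrone with an alkyne.

The single change between the two structures lies on C2 of the alkyne: the hydrogen member carries a hydrogen there, and the hydroxymethyl member carries a hydroxymethyl group. The left-hand side of each reaction holds two separate molecules. One is the pyrone shared by both members, whose ring runs from the carbonyl carbon through the ring oxygen to C3, C9, C5 and C6, with fluorine on C6. The other is the alkyne, with its triple bond between C2 and C8. The right-hand side of each reaction holds one bicyclic molecule. It has two bonds that the left-hand side lacks, C6-C2 and C3-C8, and these link the former alkyne carbons across the pyrone ring. No pair of bonded atoms is parted. C9-C3 drops to a single bond, C6-C5 drops to a single bond, and C5-C9 rises to a double bond. C2-C8, triple on the left, is double on the right. The hydroxymethyl group stands directly on an atom whose bonds change, on both sides of the reaction: on the left it is attached to the alkyne carbon C2, and on the right to the same atom, now bonded to C6 and doubly bonded to C8.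

Right-hand side less left-hand side, taken between the separate, relaxed molecules of the two sides: that is either member's reaction energy; the four reaction energies are electronic energies, computed at B3LYP-D3(BJ)/def2-SVP; in the solvent model no structure is relaxed again: reactants and products stand as optimised in the gas phase; reaction energies are ranked with their signs, the more negative being the lower, and not ranked at 1.0 kcal/mol or less apart.

For the reaction energy in the gas phase the calculation returns -38.7 kcal/mol for the hydrogen member and -41.1 kcal/mol for the hydroxymethyl member; the difference comes to 2.4 kcal/mol, and the lower value belongs to the hydroxymethyl member.

In a conductor-like polarizable continuum model of acetonitrile the hydrogen member shows a reaction energy of -36.7 kcal/mol, the hydroxymethyl member one of -38.6 kcal/mol; the hydroxymethyl member's reaction energy is the lower of the two, by 1.9 kcal/mol.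

On paper, the hydroxymethyl member's reaction forwards and the hydrogen member's backwards add up to an exchange, whose energy is the hydroxymethyl member's reaction energy less the hydrogen member's.

Between the gas phase and the conductor-like model of acetonitrile the shifts in reaction energy are +2.0 kcal/mol for the hydrogen member, +2.5 kcal/mol for the hydroxymethyl member: the difference goes from -2.4 kcal/mol to -1.9 kcal/mol, a change of 0.5 kcal/mol.

The count for this class covers 533 pairs built from 315 reactions: 0.5 kcal/mol is the median size of a difference's change, 2.0 kcal/mol that of a reaction energy's shift; in eight pairs out of ten the change is 0.9 kcal/mol or less; a lower member can be named in the gas phase in 414 pairs: in the conductor-like model of acetonitrile the same member is lower in 383, the other in none, and the call is too close in 31; this pair is part of that count.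

For a pair of the class that was not counted, the difference in the conductor-like model of acetonitrile can be put equal to the one in the gas phase, a rule that is off by 0.9 kcal/mol or less eight times out of ten; in 383 of the 414 ranked pairs the lower member stays the same; single reaction energies are shifted at least twice as much, 2.0 kcal/mol against 0.5 kcal/mol in the median; agreement between the two settings is counted; the accuracy of the continuum model is a separate matter.

Held against that rule, this pair's difference changes by 0.5 kcal/mol, within the rule's 0.9 kcal/mol; and the hydroxymethyl member keeps the lower reaction energy from the gas phase to the conductor-like model of acetonitrile.

How often such an estimate holds was counted on some computed cases of the class; for further cases it may hold less often.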